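Start with the bonds you have to make and break, by their atom labels, and read them from the reaction as drawn: `COC(=O)[N-:8][N+:6](C)=[CH2:3].O=C[CH:2]=[CH2:1]>>COC(=O)[N:8]1[N:6](C)[CH2:3][C@@H:2](C=O)[CH2:1]1`. As drawn, from left to right, this step is a 1,3-dipolar cycloaddition of an azomethine imine to an alkene. What do you have on the left? Two separate molecules. The azomethine imine is a neutral molecule overall, with a chain of three atoms, N8, N6 and C3, that carries the charges: N6 has a formal positive charge and a double bond to C3, and N8 has a formal negative charge. The alkene partner has its double bond between C1 and C2. What do you have on the right? One neutral molecule with a five-membered ring that holds two adjacent nitrogen atoms and three carbon atoms. Which bonds are new? C3-C2 forms, and N8-C1 forms. Which are gone? Neither partner comes apart at any drawn connection, but two double bonds are gone: C3-N6 drops to a single bond, and C2-C1 drops to a single bond. What sits at the reacting atoms? C3 and C1 are both methylene ends. C2 carries the formyl group, N8 the methoxycarbonyl group, and N6 a methyl group. And the charges on the right? Neither N6 nor N8 is drawn with a formal charge there. C2 is a stereocentre on the right, drawn as one configuration. The level is B3LYP-D3(BJ)/def2-SVP in the gas phase, for geometries and harmonic frequencies too; throughout this class two molecules become one; each reaction energy is the difference between the separate, relaxed molecules of the two sides: what the product side has, less what the reactant side has. This step's reaction energy: -47.2 kcal/mol in electronic energy, -42.8 kcal/mol with zero-point energy; the correction is +4.4 kcal/mol. Zero-point energy is what vibrations hold even at absolute zero; one molecule made from two has more vibrations than the two had together. Over all 22,029 computed steps in which two molecules become one, whatever their class, none larger than 28 non-hydrogen atoms, the median of the corrections is +4.5 kcal/mol and four in five fall between +3.4 kcal/mol and +5.6 kcal/mol; for a step whose class is not counted, that gives: electronic reaction energy plus 4.5 kcal/mol, margin 1.1 kcal/mol. That margin comes from the classes counted, most of them cycloadditions, and holds less often outside them. +4.7 kcal/mol is the median correction of 238 counted steps of this one class; four in five of them lie from +4.3 kcal/mol to +5.1 kcal/mol; the step told here stands inside that range. With the class known, add 4.7 kcal/mol to a further step's electronic reaction energy to get the one with zero-point energy, with a margin of 0.4 kcal/mol, as far as that range reaches from the median; what the margin covers is the correction's spread, not the error of a reaction energy. For this step the coarser estimate is -42.7 kcal/mol, the computed value -42.8 kcal/mol: 0.1 kcal/mol away, inside the coarser rule's margin of 1.1 kcal/mol. With the class known, -47.2 kcal/mol plus 4.7 kcal/mol comes to -42.5 kcal/mol, which leaves 0.3 kcal/mol to the computed -42.8 kcal/mol, inside the class's margin of 0.4 kcal/mol; of the two the rule by the count of molecules lands nearer.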